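The bonds to be made and broken are read from the labelled reaction `C[C:8](C)=[N+:2]=[N-:9].CS[C:3](C)=[CH2:4]>>CS[C@@:3]1(C)[N:9]=[N:2][C:8](C)(C)[CH2:4]1`. As drawn, from left to right, this step is a 1,3-dipolar cycloaddition of a diazo compound to an alkene. Two bonds form, C8-C4 and N9-C3, and no bond breaks outright. The diazo compound is a chain of three heavy atoms, C8, N2 and N9, with a formal positive charge on the middle atom N2 and a formal negative charge on the terminal atom N9. Its carbon end, C8, carries two methyl groups and no hydrogen. The alkene has its double bond between C3 and C4. C3 is the substituted end: it carries a methyl group and a methylthio group, attached through sulfur, and no hydrogen. C4 is an unsubstituted methylene end. As drawn, the terminal nitrogen N9 joins the substituted carbon C3, and the dimethyl-bearing carbon C8 joins the methylene end C4. C8-N2 drops to a single bond. C4-C3 drops to a single bond. The link between the two nitrogens is drawn as a double bond on both sides of the arrow, and the product carries no formal charges. The product is a five-membered ring, closed by the two new bonds, with the nitrogen-nitrogen double bond inside it. C3 now bears four different groups, the methyl group, the methylthio group, N9 and C4, and the product is drawn with one configuration at that centre. Counted from the separated molecules: electronic energies, gas phase, geometries from B3LYP-D3(BJ)/def2-SVP throughout. This step's barrier reads 16.9 kcal/mol at B3LYP/def2-SVP and 7.9 kcal/mol at B3LYP-D3(BJ)/def2-SVP, a move by -9.0 kcal/mol. Among the 633 steps of its class computed alike the median move is -8.4 kcal/mol; between -10.2 kcal/mol and -6.8 kcal/mol lie eight of ten: this step lies inside that span. What to allow for on a next step of this class computed alike: 1.8 kcal/mol around the barrier at B3LYP/def2-SVP with the class's median added, as in eight of ten or more of these steps. This step's own sum, 8.5 kcal/mol, misses its barrier at B3LYP-D3(BJ)/def2-SVP by 0.6 kcal/mol: within the allowance.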